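A: Start with the ring atoms of `C=[C:2]1[O:1][C:9](=O)[C@:5]1(C)c1ccccn1`. C2 carries an exocyclic methylene, C9 carries a carbonyl oxygen, and C5 carries a methyl group and a pyridine ring. O1 joins C2 to C9.

B: How large is the ring?

A: The molecule holds a four-membered ring.

B: And the change as drawn?

A: The step is drawn as `C=[C:2]1[O:1][C:9](=O)[C@:5]1(C)c1ccccn1>>C=[C:2]=[O:1].C[C:5](c1ccccn1)=[C:9]=O`. C5-C2 breaks. C9-O1 breaks. C5-C9 rises to a double bond. O1-C2 rises to a double bond. As drawn, from left to right, this step is a [2+2] cycloreversion of a 4-alkylidene beta-lactone to two ketenes.

B: What would one expect from the structures alone?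

A: The forecaster reasoned that breaking a carbon-carbon and a carbon-oxygen sigma bond should be costly without help from a polar solvent or a nucleophile. It reasoned that the pyridine ring and the methyl group should stabilise radical-like or zwitterionic character at C5. The forecaster concluded that the barrier should sit somewhat below that of the unsubstituted ring.

B: And the energy of the two ketenes?

A: The forecaster expected them to lie above the reactant. It reasoned that the quaternary C5 with its methyl and flat heteroaryl group should raise the energy of the reactant. The forecaster thought that the pyridine ring and the alkyl group should stabilise the substituted ketene, so the reaction energy should be softened.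

B: What does the calculation say on the barrier?

A: What follows is electronic energy at ωB97M-V/def2-TZVP on geometries from B3LYP-D3(BJ)/def2-SVP in the gas phase wherever nothing else is named, with each barrier counted from the reactant at its lowest located minimum. The calculation finds a 50.2 kcal/mol barrier in electronic energy above the reactant at its lowest located minimum at ωB97M-V/def2-TZVP//B3LYP-D3(BJ)/def2-SVP in the gas phase. The blind forecast of 42.0 kcal/mol for the barrier in electronic energy above the reactant at its lowest located minimum at ωB97M-V/def2-TZVP//B3LYP-D3(BJ)/def2-SVP in the gas phase was 8.2 kcal/mol too low.

B: What do other levels give on the same structures?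

A: On the geometries optimised at B3LYP-D3(BJ)/def2-SVP, the saddle point's and those of the minima on both sides, the barrier in electronic energy above the reactant at its lowest located minimum in the gas phase comes to 48.2 kcal/mol at B3LYP-D3(BJ)/def2-SVP, 49.4 kcal/mol at PBE0-D3(BJ)/def2-TZVP, 50.2 kcal/mol at ωB97X-D/6-311+G(d,p), 54.7 kcal/mol at ωB97X-D/def2-SVP and 50.2 kcal/mol at ωB97M-V/def2-TZVP.

B: Take the shifts one at a time, counted from the level of the geometry.

A: In electronic energy in the gas phase, the change from B3LYP-D3(BJ)/def2-SVP to PBE0-D3(BJ)/def2-TZVP//B3LYP-D3(BJ)/def2-SVP raises the barrier, counted from the reactant at its lowest located minimum, by 1.2 kcal/mol. Next, in electronic energy in the gas phase, the change from B3LYP-D3(BJ)/def2-SVP to ωB97X-D/6-311+G(d,p)//B3LYP-D3(BJ)/def2-SVP raises the barrier, counted from the reactant at its lowest located minimum, by 2.0 kcal/mol. Then, in electronic energy in the gas phase, the change from B3LYP-D3(BJ)/def2-SVP to ωB97X-D/def2-SVP//B3LYP-D3(BJ)/def2-SVP raises the barrier, counted from the reactant at its lowest located minimum, by 6.5 kcal/mol.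

B: Does a continuum medium move it?

A: Going from the gas phase to a conductor-like polarizable continuum model of acetonitrile at B3LYP-D3(BJ)/def2-SVP, in electronic energy, lowers the barrier, counted from the reactant at its lowest located minimum, by 3.6 kcal/mol. Next to it, going from the gas phase to the SMD (solvation model based on density) continuum model of acetonitrile at B3LYP-D3(BJ)/def2-SVP, in electronic energy, lowers the barrier, counted from the reactant at its lowest located minimum, by 3.5 kcal/mol.

B: And the second solvent?

A: Going from the gas phase to a conductor-like polarizable continuum model of toluene at B3LYP-D3(BJ)/def2-SVP, in electronic energy, lowers the barrier, counted from the reactant at its lowest located minimum, by 1.9 kcal/mol. Beside that, going from the gas phase to the SMD (solvation model based on density) continuum model of toluene at B3LYP-D3(BJ)/def2-SVP, in electronic energy, lowers the barrier, counted from the reactant at its lowest located minimum, by 1.3 kcal/mol.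

B: Where does the step lead?

A: The path has a reaction energy of 19.7 kcal/mol in electronic energy between the minima at the two ends of the path at B3LYP-D3(BJ)/def2-SVP in the gas phase. It has a reaction energy of 22.9 kcal/mol in electronic energy between the minima at the two ends of the path at ωB97M-V/def2-TZVP//B3LYP-D3(BJ)/def2-SVP in the gas phase. The step has a reaction energy of 26.1 kcal/mol in electronic energy between the separate, relaxed molecules of the two sides at ωB97M-V/def2-TZVP//B3LYP-D3(BJ)/def2-SVP in the gas phase. The blind forecast of 15.0 kcal/mol for the reaction energy in electronic energy between the separate, relaxed molecules of the two sides at ωB97M-V/def2-TZVP//B3LYP-D3(BJ)/def2-SVP in the gas phase was 11.1 kcal/mol too low.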